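Take the reaction `C[C-:6]([CH:5]=[CH2:7])[N+:3]#[C:9]C>>C[C:6]1=[CH:5][CH2:7][C:9](C)=[N:3]1` and read the groups on the reacting atoms. C6 carries a methyl group and a vinyl group, built from C5 and its methylene end C7, and it is bonded to N3. On the other side of N3 stands C9, which carries a second methyl group. The step drawn here, read from left to right, is a 1,5-electrocyclisation of a C-vinyl nitrile ylide. What formal charges do you see? C6 bears the negative charge and N3 the positive one, and N3 is joined to C9 by a triple bond. Now trace the chain of heavy atoms: C7, C5, C6, N3, C9, five atoms in sequence, with the two methyl groups on C6 and C9. Which atoms meet? The two ends of that chain, C7 and C9. C9-C7 forms, and it is the one bond that forms in this step; you will find none that breaks. What becomes of the vinyl group? C5-C7 drops to a single bond and C6-C5 rises to a double bond. And the triple bond at N3? It becomes a double bond to C9. Look at the hydrogens as well: C5 keeps its one hydrogen and C7 its two. The product `C[C:6]1=[CH:5][CH2:7][C:9](C)=[N:3]1` holds a new ring of five atoms, with no formal charges left. In it C9 bears its methyl group, the new bond to C7 and the double bond to N3, while C7 is now a ring methylene carbon with single bonds to C5 and C9. On geometries from B3LYP-D3(BJ)/def2-SVP throughout: electronic energies in the gas phase, with barriers from the reactant at its lowest located minimum. 13.3 kcal/mol at B3LYP-D3(BJ)/def2-SVP, 12.5 kcal/mol at B3LYP-D3(BJ)/def2-TZVP: this step's barrier moves by -0.8 kcal/mol between the two. In its class, 39 steps computed alike, the same change comes to -0.7 kcal/mol in the median and to between -1.1 kcal/mol and -0.5 kcal/mol in eight of ten: this step lies inside that span. Add the class's median to a barrier at B3LYP-D3(BJ)/def2-SVP: in eight of ten or more of these steps the sum lay within 0.4 kcal/mol of the barrier at B3LYP-D3(BJ)/def2-TZVP; on a next step of the class allow for as much. For this step too the sum came within the allowance: 12.6 kcal/mol, 0.1 kcal/mol from its barrier at B3LYP-D3(BJ)/def2-TZVP; with nothing added the two barriers lie 0.8 kcal/mol apart; this step is one of the 39 steps counted.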